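Notes for later, this step only. Read off the drawing first: `C[C:2](=[O:1])/[CH:7]=[C:8](/Oc1ccccc1)[CH3:9]>>C/[C:2]([OH:1])=[CH:7]/[C:8](Oc1ccccc1)=[CH2:9]`. On the left, C2 carries the carbonyl oxygen O1 and a methyl group, and it is joined to C7, which bears one hydrogen. C7 is double-bonded to C8. C8 carries the phenoxy group and the methyl carbon C9, and H9 is one of the three hydrogens on C9. So O1 and C9 are the two ends of a chain of five heavy atoms: O1, C2, C7, C8, C9.

As drawn, from left to right, this step is a [1,5] sigmatropic shift of hydrogen from a methyl group, cis to the carbonyl group, to the oxygen of an enone or enal, giving a dienol.

Now the bookkeeping. H9-O1 forms and H9-C9 breaks. Along the chain, C2-O1 drops to a single bond, C7-C2 rises to a double bond, C8-C7 drops to a single bond and C9-C8 rises to a double bond. On the right, O1 is a hydroxyl on C2, and the phenoxy group stays on C8, now beside a methylene end at C9.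

What should that cost, from the structures alone? The forecaster reasoned that the hydrogen would have to travel a bent path and leave a strong unactivated carbon-hydrogen bond, though it was mistaken about that bond, which is allylic and so activated. The oxygen acceptor should help somewhat, and the phenoxy group on C8 should make C9 slightly more willing to give up the hydrogen. The product was the other question. The forecaster judged that the step would trade a strong carbon-oxygen double bond for a carbon-carbon double bond plus a hydroxyl. It reasoned that this keto to enol direction would cost energy. It concluded that the step should be uphill.

Now the numbers. For the energies, unless something else is named, an energy here is an electronic energy at ωB97M-V/def2-TZVP on geometries from B3LYP-D3(BJ)/def2-SVP in the gas phase and a barrier is counted from the reactant at its lowest located minimum. The calculation gives a barrier of 29.0 kcal/mol in electronic energy above the reactant at its lowest located minimum at ωB97M-V/def2-TZVP//B3LYP-D3(BJ)/def2-SVP in the gas phase. The blind forecast of 33.0 kcal/mol for the barrier in electronic energy above the reactant at its lowest located minimum at ωB97M-V/def2-TZVP//B3LYP-D3(BJ)/def2-SVP in the gas phase lies 4.0 kcal/mol over the calculated value.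

The minimum at the reactant end of the path is a starting point of its own, and from there the step shows a barrier of 29.1 kcal/mol in electronic energy above the minimum at the reactant end of the path at ωB97M-V/def2-TZVP//B3LYP-D3(BJ)/def2-SVP in the gas phase.

Next, the level of theory. On the geometries optimised at B3LYP-D3(BJ)/def2-SVP, the saddle point's and those of the minima on both sides, the barrier in electronic energy above the reactant at its lowest located minimum in the gas phase comes to 26.9 kcal/mol at B3LYP-D3(BJ)/def2-SVP, 30.9 kcal/mol at B3LYP/6-31G(d), 31.4 kcal/mol at M06-2X/6-31G(d), 25.2 kcal/mol at PBE0-D3(BJ)/def2-SVP and 29.0 kcal/mol at ωB97M-V/def2-TZVP. Taking each against the geometry's own level, set against B3LYP-D3(BJ)/def2-SVP, B3LYP/6-31G(d)//B3LYP-D3(BJ)/def2-SVP raises the barrier, counted from the reactant at its lowest located minimum, by 4.0 kcal/mol; both barriers are in electronic energy in the gas phase. Likewise, set against B3LYP-D3(BJ)/def2-SVP, M06-2X/6-31G(d)//B3LYP-D3(BJ)/def2-SVP raises the barrier, counted from the reactant at its lowest located minimum, by 4.5 kcal/mol; both barriers are in electronic energy in the gas phase. Going the other way, set against B3LYP-D3(BJ)/def2-SVP, PBE0-D3(BJ)/def2-SVP//B3LYP-D3(BJ)/def2-SVP lowers the barrier, counted from the reactant at its lowest located minimum, by 1.7 kcal/mol; both barriers are in electronic energy in the gas phase.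

The surroundings come last. For the first solvent, the barrier, counted from the reactant at its lowest located minimum, rises by 1.2 kcal/mol on the way from the gas phase into a conductor-like polarizable continuum model of acetonitrile, at B3LYP-D3(BJ)/def2-SVP, in electronic energy. Staying with that solvent, the barrier, counted from the reactant at its lowest located minimum, moves by 0.9 kcal/mol on the way from the gas phase into the SMD (solvation model based on density) continuum model of acetonitrile, at B3LYP-D3(BJ)/def2-SVP, in electronic energy: the two values count as about the same. For the second solvent, the barrier, counted from the reactant at its lowest located minimum, moves by 0.6 kcal/mol on the way from the gas phase into a conductor-like polarizable continuum model of toluene, at B3LYP-D3(BJ)/def2-SVP, in electronic energy: the two values count as about the same. Once more for that solvent, the barrier, counted from the reactant at its lowest located minimum, moves by 0.6 kcal/mol on the way from the gas phase into the SMD (solvation model based on density) continuum model of toluene, at B3LYP-D3(BJ)/def2-SVP, in electronic energy: the two values count as about the same.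

Now where the step leads. The step has a reaction energy of 10.2 kcal/mol in electronic energy between the reactant and the product, each at its lowest located minimum at ωB97M-V/def2-TZVP//B3LYP-D3(BJ)/def2-SVP in the gas phase. The blind forecast of 10.0 kcal/mol for the reaction energy in electronic energy between the reactant and the product, each at its lowest located minimum at ωB97M-V/def2-TZVP//B3LYP-D3(BJ)/def2-SVP in the gas phase lies 0.2 kcal/mol under the calculated value and counts as a hit. The path has a reaction energy of 12.8 kcal/mol in electronic energy between the minima at the two ends of the path at ωB97M-V/def2-TZVP//B3LYP-D3(BJ)/def2-SVP in the gas phase. The path also shows a reaction energy of 13.4 kcal/mol in electronic energy between the minima at the two ends of the path at B3LYP-D3(BJ)/def2-SVP in the gas phase.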